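Notes to self, groups on the reacting atoms before anything else: in `[H]/N=[C:7]1\C[CH:3]=[CH:9][CH:6]1O>>[H]/N=[C:7]1\C[CH:3]1/[CH:9]=[CH:6]\O` an imine nitrogen carrying one hydrogen sits on C7, a hydroxyl group sits on C6 right next door, and a carbon-carbon double bond joins C3 and C9. By its class are meant the steps of two public data sets, computed anew, that share its pattern of bonds formed, broken and changed in order between the same elements. The reactant is a five-membered carbon ring; going round it I meet C7, C6, C9, C3 and then an unlabelled methylene carbon that closes back onto C7. C7 is the imine carbon: it has no hydrogen and is bonded to the nitrogen, to C6 and to the methylene carbon. C6 is a saturated carbon holding the hydroxyl group and one hydrogen, and it lies between C7 and C9. C9 and C3 hold one hydrogen each, and C3 is also bonded to the methylene carbon. There is no other substituent on the ring, and no atom on either side carries a formal charge. Now the changes, four bonds in the same step. C6-C7 breaks. C7-C3 forms. C9-C3 drops to a single bond. C6-C9 rises to a double bond. So C7 trades C6 for C3 as its partner, at the other end of the three-carbon chain C6, C9, C3. The methylene carbon keeps its two ring bonds, and the imine double bond and the carbon-oxygen bond on C6 stand on both sides. New in the product is a three-membered ring of C7, C3 and the methylene carbon, and C3 now bears an enol side chain, with the hydroxyl group and one hydrogen on its end carbon C6. Both barriers are electronic energies in the gas phase, counted from the minimum at the reactant end of the path, on geometries from B3LYP-D3(BJ)/def2-SVP. This step's barrier is 90.9 kcal/mol at M06-2X/def2-TZVP and 95.2 kcal/mol at ωB97M-V/def2-TZVP: it moves by +4.3 kcal/mol. The class's own record, 808 steps computed alike: a median move of +0.4 kcal/mol, eight of ten from -1.1 kcal/mol to +2.2 kcal/mol: this step lies over the upper end of that span. A small median move, +0.4 kcal/mol: what counts on a next step of this class computed alike is the allowance, 1.8 kcal/mol around the barrier at M06-2X/def2-TZVP with the median added: it held in eight of ten or more of these steps. For this step the sum did not come within the allowance: 91.3 kcal/mol, 3.9 kcal/mol from its barrier at ωB97M-V/def2-TZVP; taken as it is, the barrier at M06-2X/def2-TZVP misses that at ωB97M-V/def2-TZVP by 4.3 kcal/mol; this step is one of the 808 steps counted.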